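The forecaster could see the drawn structures, the bonds that change, the level of theory and the medium; it saw no energy, no length and no bond order from the calculation. The step is `C/[CH:9]=[CH:8]\N.[H]/[N:5]=[N:2]\[OH:7]>>[H]/[N:5]=[N+:2](\[O-:7])[C@@H:8](N)[CH2:9]C`. In it, partner A is `[H]/[N:5]=[N:2]\[OH:7]`, which bears H7, N2, N5 and O7, and partner B is `C/[CH:9]=[CH:8]\N`, which bears C8 and C9. The drawn structures tell what has to happen. H7 starts on O7 and ends on C9, so O7-H7 breaks and C9-H7 forms. N2 becomes attached to C8, the carbon that carries the amino group, so C8-N2 forms. C8-C9 drops to a single bond. In the product N2 bears a formal positive charge and O7 a formal negative one. The reacting atoms C9, C8, N2, O7 and H7 make up a ring of five atoms at the transition state.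

The forecaster reasoned that the amino group on C8 should make C9 the nucleophilic carbon of partner B. It expected the transfer of H7 to C9 to be the leading motion, and it expected this transfer to build iminium character at C8. The forecaster thought that the lone pair of N2 would commit to C8 only once that character had started to develop. On O7-H7 it therefore expected a clearly stretched bond at the saddle point, while C8-N2 should still be long there. For the barrier, the forecaster argued that charge separation would be costly in this medium and that a hydrogen shift through a ring of five atoms would add to the cost. The forecaster held that the nucleophilic carbon would keep the cost below that of a purely thermal pericyclic process. With the proton transfer expected to run in front and the carbon-nitrogen bonding expected to trail, the forecaster judged that the transition state would be central.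

The geometry of the saddle point comes next. The calculation gives lengths of 2.46 Å for C8-N2 and 1.28 Å for C9-H7 and 1.36 Å for O7-H7 at the transition state. For reference, the path starts with O7-H7 measuring 0.99 Å at the reactant end of the path, and it ends with C8-N2 measuring 1.55 Å at the product end of the path and C9-H7 measuring 1.10 Å. How far each bond has changed is a question for the bond orders; by bond order is meant the Wiberg bond order in the IAO basis, by charge the IAO charge, at B3LYP-D3(BJ)/def2-SVP. According to the calculation, O7-H7 has covered 57% of the way to its product bond order at the transition state, and C9-H7 has covered 53% of the way to its product bond order. For the third bond, C8-N2 has covered 17% of the way to its product bond order. On the sequence, along the path O7-H7 and C9-H7 change together, and along the path C8-N2 lags behind C9-H7. The calculation also finds that the path has a single stage. The flow of charge between the two molecules can be followed as well: partner B has given up 0.28 e of charge at the transition state. At C8 the calculation goes from C8 with a charge of -0.02 e at the reactant end of the path to C8 with a charge of 0.11 e at the transition state.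

Now the energies: energies are given in electronic energy at M06-2X/def2-TZVP//B3LYP-D3(BJ)/def2-SVP in the gas phase, unless something else is named, and a barrier is counted from the complex of the two partners. The calculation gives a barrier of 25.8 kcal/mol in electronic energy above the complex of the two partners at M06-2X/def2-TZVP//B3LYP-D3(BJ)/def2-SVP in the gas phase. Across the whole step it gives a reaction energy of -12.3 kcal/mol in electronic energy between the minima at the two ends of the path at M06-2X/def2-TZVP//B3LYP-D3(BJ)/def2-SVP in the gas phase. The calculation also takes the climb apart into distortion and interaction: the 48.1 kcal/mol of electronic energy to distort partner A, the 10.2 kcal/mol of electronic energy to distort partner B and the electronic interaction energy of -50.8 kcal/mol between them add up to the barrier of 7.5 kcal/mol in electronic energy above the separated molecules at B3LYP-D3(BJ)/def2-SVP in the gas phase.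

The guesses can now be taken one by one. On the carbon-nitrogen distance, the blind forecast of 2.05 Å for C8-N2 at the transition state came out 0.41 Å too short. On the oxygen-hydrogen distance, the forecast of 1.20 Å for O7-H7 came out 0.16 Å too short. On the height of the climb, the blind forecast of 22.0 kcal/mol for the barrier in electronic energy above the complex of the two partners at M06-2X/def2-TZVP//B3LYP-D3(BJ)/def2-SVP in the gas phase came out 3.8 kcal/mol too low. On the place of the saddle point along the path, the blind forecast that the transition state would be central holds: the saddle point is central.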